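What can be read off the drawings before any energy is known? The diene is the furan `Br[c:3]1[cH:6][cH:4]o[cH:9]1`, with a bromine on C3, next to the reacting C9. Its partner is `COC(=O)[C:8](Br)=[CH2:2]`, where C8 carries both a bromine and the ester group while C2 is a plain methylene end. Two bonds form, C4-C8 and C9-C2, and the product `COC(=O)[C@@:8]1(Br)[C@@H:4]2O[C@@H:9]([C:3](Br)=[CH:6]2)[CH2:2]1` is a bicycle bridged by the ring oxygen. The reacting atoms form a ring of six at the endo transition state.

How high is the climb? The forecaster reasoned that the furan would be a reluctant diene, that the ester group should help, and that the bromine on C8 should add some cost. It expected the bromine on C3 to matter hardly at all. For the reaction energy, the forecaster argued that trading two pi bonds for two sigma bonds should pay, but that the bridged bicycle would take back a good share.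

A convention has to be fixed now: unless something else is named, an energy here is an electronic energy at ωB97M-V/def2-TZVP on geometries from B3LYP-D3(BJ)/def2-SVP in the gas phase, and a barrier is counted from the separated molecules. The saddle point then stands at a barrier of 16.4 kcal/mol in electronic energy above the separated molecules at ωB97M-V/def2-TZVP//B3LYP-D3(BJ)/def2-SVP in the gas phase. On the height of this step, the blind forecast of 21.0 kcal/mol for the barrier in electronic energy above the separated molecules at ωB97M-V/def2-TZVP//B3LYP-D3(BJ)/def2-SVP in the gas phase was 4.6 kcal/mol too high. The product side closes with a reaction energy in electronic energy between the separate, relaxed molecules of the two sides at ωB97M-V/def2-TZVP//B3LYP-D3(BJ)/def2-SVP in the gas phase that comes to -18.2 kcal/mol. The blind forecast of -13.0 kcal/mol for the reaction energy in electronic energy between the separate, relaxed molecules of the two sides at ωB97M-V/def2-TZVP//B3LYP-D3(BJ)/def2-SVP in the gas phase was 5.2 kcal/mol too high.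

Which kind of energy is meant? With vibrations counted in, going from electronic energy to electronic energy with zero-point energy at B3LYP-D3(BJ)/def2-SVP in the gas phase raises the barrier, counted from the separated molecules, by 1.2 kcal/mol. Next, going from electronic energy to enthalpy at B3LYP-D3(BJ)/def2-SVP in the gas phase moves the barrier, counted from the separated molecules, by 0.8 kcal/mol, which counts as about the same. The free energy is another matter: going from electronic energy to free energy (harmonic, 1 atm) at B3LYP-D3(BJ)/def2-SVP in the gas phase raises the barrier, counted from the separated molecules, by 14.8 kcal/mol. How are the softest vibrations handled? In the treatment after Grimme each vibration's entropy lies between that of a harmonic oscillator and that of a free rotor, closer to the rotor the softer the vibration, while zero-point energy and enthalpy stay harmonic. Treated this way, the same saddle point has a barrier of 31.9 kcal/mol in free energy (low modes after Grimme, 1 atm) above the separated molecules at ωB97M-V/def2-TZVP//B3LYP-D3(BJ)/def2-SVP in the gas phase. With the standard state changed, the calculation finds a barrier of 30.0 kcal/mol in free energy (low modes after Grimme, 1 M) above the separated molecules at ωB97M-V/def2-TZVP//B3LYP-D3(BJ)/def2-SVP in the gas phase.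

From where is the count taken? The two partners can form a complex, and from that zero one obtains a barrier of 21.8 kcal/mol in electronic energy above the complex of the two partners at ωB97M-V/def2-TZVP//B3LYP-D3(BJ)/def2-SVP in the gas phase. At the level of the geometries, counted from the complex of the two partners the barrier in electronic energy at B3LYP-D3(BJ)/def2-SVP in the gas phase is 7.5 kcal/mol higher than counted from the separated molecules. Keep basis-set superposition in mind: with a double-zeta basis, partners that sit close use each other's basis functions, so the complex and the saddle point both come out a few kcal/mol too low relative to the separated molecules.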